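Which end of `[CH:2]#[N+:7][S-:9]` bonds to which alkene carbon of `[CH:3]1=[C:6](c2ccccn2)CCC1`, and how high is the barrier each way?

Let us read the drawings before we touch any number. In the nitrile sulfide, C2 carries one hydrogen and is joined to N7, and N7 is joined to S9. As drawn, N7 has a formal positive charge and S9 a formal negative one. C2 and S9 are the two ends that can react.

The second molecule is built on a ring of five carbons. Now look at each alkene carbon in turn. C6 has no hydrogen: it carries the pyridyl group, joined through the ring carbon next to the pyridine nitrogen, and a ring methylene group. C3 carries one hydrogen and a ring methylene group.

That gives a fork with two branches. In path 1, C2-C3 and S9-C6 form, and the product is `[CH:2]1=[N:7][S:9][C@:6]2(c3ccccn3)CCC[C@H:3]12`, with the pyridyl group on the carbon bound to sulfur. In path 2, C2-C6 and S9-C3 form, and the product is `[CH:2]1=[N:7][S:9][C@@H:3]2CCC[C@:6]12c1ccccn1`, with the pyridyl group on the carbon bound to C2. On each path two bonds form, C2-N7 drops to a double bond, and C3-C6 drops to a single bond. In both products C2 stays bound to N7, and N7 stays bound to S9.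

Before any calculation, a forecaster looked at these structures. The forecaster reasoned that the new carbon-carbon bond would form best at C3. The forecaster reasoned that the sulfur end would tolerate attachment at the substituted C6. It reasoned that the pyridyl group would help C6 carry positive charge. The forecaster thought that sulfur would pair with C6 and that the electrophilic C2 would pair with C3. The forecaster expected that path 1 would have the lower barrier.

What follows is electronic energy at ωB97M-V/def2-TZVP on geometries from B3LYP-D3(BJ)/def2-SVP in the gas phase wherever nothing else is named, with each barrier counted from the separated molecules. On the two barriers, the blind forecast that path 1 would have the lower barrier does not hold: the barrier in electronic energy above the separated molecules at ωB97M-V/def2-TZVP//B3LYP-D3(BJ)/def2-SVP in the gas phase on path 1, 7.1 kcal/mol, and that on path 2, 6.2 kcal/mol, are about the same. Put as a gap, the barrier in electronic energy above the separated molecules at ωB97M-V/def2-TZVP//B3LYP-D3(BJ)/def2-SVP in the gas phase of path 2 and that of path 1 lie 0.9 kcal/mol apart, which counts as about the same. Path 2 and path 1 lie too close to name a winner.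

Next we ask how far the bonds have come at each transition state. By bond order is meant the Wiberg bond order in the IAO basis, at B3LYP-D3(BJ)/def2-SVP. Begin with path 1. C2-C3 has made 29% of its change in bond order at the transition state of path 1, and S9-C6 has made 17% of its change in bond order. Now path 2. C2-C6 has made 28% of its change in bond order at the transition state of path 2, and S9-C3 has made 28% of its change in bond order. At the transition state of path 2, C2-C6 and S9-C3 are about equally far along.

Set the two side by side. The mean share of their change in bond order that the two forming bonds have made at the transition state of path 1, 23%, and that at the transition state of path 2, 28%, are about the same. As for the balance between the two forming bonds, the synchronicity at the transition state of path 2, 1.00, is larger than that at the transition state of path 1, 0.73. On the place of the saddle points along the paths, the transition state is early in both paths.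

The two products come next, and the reaction energy in electronic energy between the separate, relaxed molecules of the two sides at ωB97M-V/def2-TZVP//B3LYP-D3(BJ)/def2-SVP in the gas phase on path 1, -52.3 kcal/mol, and that on path 2, -52.8 kcal/mol, are about the same. Returning to the barriers, the barrier in electronic energy above the separated molecules at B3LYP-D3(BJ)/def2-SVP in the gas phase on path 1, 1.3 kcal/mol, and that on path 2, 2.1 kcal/mol, are about the same.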